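Bonds to make and break in `CCO[C@@H:7]1[CH:1]=[C:2](C)[O:4]1>>CCO/[CH:7]=[CH:1]\[C:2](C)=[O:4]`: O4-C7 has to break, and no pair of atoms that starts apart gets a new bond. As drawn, from left to right, this step is a four-electron ring opening of a 2H-oxete.

The reactant is a four-membered ring of O4, C7, C1 and C2, with one ring oxygen and three ring carbons. C1 and C2 carry the ring's double bond, O4 bridges C2 and C7 by two single bonds, and C7 and C1 are joined by a single bond. C7 is the saturated ring carbon and the molecule's stereocentre: it bears the ethoxy group, one hydrogen, O4 and C1. C1 bears one hydrogen and no other substituent. C2 bears the methyl group, which stays on it through the step. The ethoxy group stays on C7 and comes through unchanged as drawn.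

Three bonds change order as drawn. O4-C2 rises to a double bond. C1-C7 rises to a double bond. C2-C1 drops to a single bond.

The product is an open-chain isomer of the reactant. New in it are the ketone at C2, with O4 as its carbonyl oxygen, and the carbon-carbon double bond between C7 and C1, which makes the ethoxy end an enol ether. As drawn, the ethoxy group on C7 and the acetyl group on C1 stand cis across that double bond, and C7 has stopped being a stereocentre.

Counted from the reactant at its lowest located minimum: electronic energies, gas phase, geometries from B3LYP-D3(BJ)/def2-SVP throughout. This step's barrier reads 18.3 kcal/mol at B3LYP/def2-SVP and 17.3 kcal/mol at B3LYP-D3(BJ)/def2-SVP, a move by -1.0 kcal/mol. In its class, 206 steps computed alike, the same change comes to -0.5 kcal/mol in the median and to between -0.9 kcal/mol and 0.0 kcal/mol in eight of ten: this step lies under the lower end of that span. The class's median move, -0.5 kcal/mol, is small: what counts on a next step of this class computed alike is the allowance: the barrier at B3LYP/def2-SVP with the median added came within 0.5 kcal/mol of the barrier at B3LYP-D3(BJ)/def2-SVP in eight of ten or more of these steps. For this step too the sum came within the allowance: 17.8 kcal/mol, 0.5 kcal/mol from its barrier at B3LYP-D3(BJ)/def2-SVP.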